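`F[C:1](/[CH:6]=[CH:8]/COC[CH:3]=[CH2:9])=[CH2:7]`

The bonds we have to make are C8-C3 and C7-C9, and the reaction on the board is `F[C:1](/[CH:6]=[CH:8]/COC[CH:3]=[CH2:9])=[CH2:7]>>F[C:1]1=[CH:6][C@@H:8]2COC[C@@H:3]2[CH2:9][CH2:7]1`. As drawn, from left to right, this step is an intramolecular Diels-Alder reaction. As drawn, no bond has to break in full. C1-C7 drops to a single bond, C8-C6 drops to a single bond and C3-C9 drops to a single bond, while C6-C1 rises to a double bond.

Let us walk along the reactant, `[CH2:9]=[CH:3]COC/[CH:8]=[CH:6]/[C:1](=[CH2:7])F`, starting from the fluorine. C1 carries the fluorine and is double-bonded to the methylene end, C7. C1 is also singly bonded to C6, and C6 is double-bonded to C8. From C8 a tether runs through a methylene carbon, an oxygen and a second methylene carbon to C3, and C3 is double-bonded to the terminal carbon, C9.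

Now the other side of the board. The drawn product has a six-membered carbon ring fused to a five-membered ring that holds the oxygen. The fluorine stays on C1, and C8 and C3 are the two ring-fusion carbons, each bearing one hydrogen.

We want to know how high the path climbs and where along it the saddle point stands, and for that we need two conventions. Unless something else is named, an energy here is an electronic energy at B3LYP-D3(BJ)/def2-SVP in the gas phase and a barrier is counted from the minimum at the reactant end of the path. By bond order is meant the Wiberg bond order in the IAO basis.

Take C8-C3 and C7-C9 near the start of the stretch: once 1% of the stretch of the path in which the bonds change lies behind, the electronic energy at B3LYP-D3(BJ)/def2-SVP in the gas phase has come to 8.1 kcal/mol above the minimum at the reactant end of the path; C8-C3 measures 2.67 Å (bond order 0.05), C7-C9 measures 2.71 Å (0.06).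

How high is the saddle point above the minimum at the reactant end? The calculation gives an 18.4 kcal/mol barrier in electronic energy above the minimum at the reactant end of the path at B3LYP-D3(BJ)/def2-SVP in the gas phase. Beside it we set a 23.6 kcal/mol barrier in electronic energy above the minimum at the reactant end of the path at ωB97M-V/def2-TZVP//B3LYP-D3(BJ)/def2-SVP in the gas phase.

Where on the stretch does the transition state lie? 44% of the stretch of the path in which the bonds change lies before the transition state.

And how far have the two forming bonds come at the transition state, taken as a pair? The two forming bonds have made 35% of their change in bond order at the transition state, on average: by that measure (under 40% early, over 60% late) it is early; where it lies on the way, in per cent of the stretch, is another measure.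

The two rings meet at C8-C3, and at the saddle point the ring fusion is cis. The path has a single stage.

Again we look at C8-C3 and C7-C9: once 50% of the stretch of the path in which the bonds change lies behind, the electronic energy at B3LYP-D3(BJ)/def2-SVP in the gas phase has come to 17.6 kcal/mol above the minimum at the reactant end of the path; C8-C3 measures 2.22 Å (bond order 0.41), C7-C9 measures 2.14 Å (0.50).

At 50% of that stretch the path is not yet at its end: the energy there lies 59.0 kcal/mol above the minimum at the product end of the path. For the whole step the calculation has a reaction energy that comes to -41.4 kcal/mol in electronic energy between the minima at the two ends of the path at B3LYP-D3(BJ)/def2-SVP in the gas phase.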